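`Cl[C:8]1=[CH:2][CH:1]=[CH:4]C1.FC(F)(F)[CH:6]=[O:3]>>FC(F)(F)[C@@H:6]1[C@:8]2(Cl)C[C@@H:4]([CH:1]=[CH:2]2)[O:3]1`

`Cl[C:8]1=[CH:2][CH:1]=[CH:4]C1.C[CH:6]=[O:3]>>C[C@H:6]1[C@@:8]2(Cl)C[C@H:4]([CH:1]=[CH:2]2)[O:3]1`

As drawn, from left to right, either reaction is a hetero-Diels-Alder reaction of a diene with a heterodienophile.

The diene is the same in both reactions: a chlorocyclopentadiene, a five-membered carbon ring with chlorine on C8 and a methylene carbon between C8 and C4. Its diene unit runs C8, C2, C1, C4, with C8 and C4 as the two ends. The partner in both reactions is an aldehyde, with its carbon C6 double-bonded to its oxygen O3 and one hydrogen on C6.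

The bond changes are the same as well. Two bonds form, C8-C6 and C4-O3, and none breaks. C6-O3 drops to a single bond, C8-C2 and C1-C4 drop to single bonds, and C2-C1 rises to a double bond.

One group differs. In the trifluoromethyl member the aldehyde is trifluoroacetaldehyde, and in the methyl member it is acetaldehyde. The group sits directly on C6, an atom at one end of a new bond.

Each product is a bridged bicyclic ether. A new six-membered ring runs C8, C6, O3, C4, C1, C2, and the methylene carbon bridges C8 and C4. Chlorine stays on C8, and the trifluoromethyl or methyl group stays on C6.

The two barriers have one kind of zero: the separated molecules; each structure is the one optimised at B3LYP-D3(BJ)/def2-SVP, whatever the level of its energy; a gap is called only where it is larger than 1.0 kcal/mol; every barrier below is an electronic energy in the gas phase.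

At B3LYP/def2-SVP one finds a barrier of 19.0 kcal/mol for the trifluoromethyl member and of 26.3 kcal/mol for the methyl member: the trifluoromethyl member has the lower one, by 7.3 kcal/mol.

The trifluoromethyl member's barrier stands at 11.1 kcal/mol and the methyl member's at 18.7 kcal/mol at B3LYP-D3(BJ)/def2-SVP; between the two lies a gap of 7.6 kcal/mol, the trifluoromethyl member being the lower.

Between B3LYP/def2-SVP and B3LYP-D3(BJ)/def2-SVP the two barriers move by -7.9 kcal/mol (the trifluoromethyl member) and -7.6 kcal/mol (the methyl member); with its sign, as the methyl member's barrier less the trifluoromethyl member's, the gap reads +7.3 kcal/mol and then +7.6 kcal/mol: a move of 0.3 kcal/mol.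

For the 509 pairs counted in this class, which 516 reactions make up, a barrier's move has a median size of 7.2 kcal/mol, a gap's move one of 0.3 kcal/mol, and eight of ten gaps move by no more than 0.8 kcal/mol; among the 349 pairs with a called gap at B3LYP/def2-SVP the order is the same at B3LYP-D3(BJ)/def2-SVP for 322, the other way round for 2 and too close to call for 25; this pair is among those counted.

Turning to a further pair of the class, the gap at B3LYP/def2-SVP carries over to B3LYP-D3(BJ)/def2-SVP as it is, within 0.8 kcal/mol in eight cases of ten; against a gap's 0.3 kcal/mol, a barrier's own median move is 7.2 kcal/mol: twice as much or more; none of these numbers says how accurate either level is.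

For this pair the gap's move is 0.3 kcal/mol: within the 0.8 kcal/mol of eight in ten; and the order stands: the lower barrier is the trifluoromethyl member's at B3LYP/def2-SVP and at B3LYP-D3(BJ)/def2-SVP.

How often such an estimate holds was counted on some computed cases of the class; for further cases it may hold less often.

Each member's transition state is the exo one; the endo paths are not compared here.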